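`C=[CH:7]C.[H]/N=[CH:6]\[N:8](N)N`

The ring in which the bonds change has four atoms at the saddle point, C6, N8, H7 and C7, in the step `C=[CH:7]C.[H]/N=[CH:6]\[N:8](N)N>>[H]/N=[CH:6]\[C:7](=C)C.N[NH:8]N`. This step is classed by the bonds that change in it: a carbon-carbon bond forms, a hydrogen-nitrogen bond forms, a carbon-hydrogen bond breaks and a carbon-nitrogen bond breaks; the other members are steps that start from two molecules, taken from a public data set and computed anew, that share this pattern. For the class it counts which bonds change and which of them share an atom, nothing else in the molecules; no member has more than 10 non-hydrogen atoms. One partner is propene, `C=[CH:7]C`. Its reacting carbon C7 is the central alkene carbon: it bears H7 and a methyl group and is double-bonded to a methylene end. The other partner, `[H]/N=[CH:6]\[N:8](N)N`, is built on C6, which bears one hydrogen, is double-bonded to an imine nitrogen that carries its own hydrogen, and is singly bonded to N8. N8 bears two amino groups and is the middle atom of a chain of three nitrogens. Two bonds break, C7-H7 and N8-C6, and both are single bonds as drawn. New in the product `[H]/N=[CH:6]\[C:7](=C)C` is the single bond C7-C6, which forms between the imine carbon and the alkene carbon: C6 now bears the imine nitrogen, its hydrogen and C7, and C7 bears C6, the methyl group and the methylene end. New in the product `N[NH:8]N` is H7-N8, a bond that forms at the middle nitrogen: N8 now bears the former H7 and the two amino groups, and the chain of three nitrogens stands free of carbon. B3LYP-D3(BJ)/def2-SVP, gas phase, for energies, geometries and harmonic frequencies alike; in this class two molecules meet at the saddle point, and both barriers count from the separated molecules. At absolute zero the vibrations still hold energy, the zero-point energy; its change up to the saddle point corrects the electronic barrier. -2.1 kcal/mol: that is the correction of this step, whose barrier is 75.6 kcal/mol in electronic energy and 73.5 kcal/mol with zero-point energy. 130 of this class's steps give a median correction of -1.6 kcal/mol; their middle four fifths span -2.6 kcal/mol to -0.4 kcal/mol; the step told here lies inside that range. The rule to carry over: electronic barrier less 1.6 kcal/mol gives the barrier with zero-point energy, within 1.2 kcal/mol for at least four in five counted steps. For this step the median correction gives 74.0 kcal/mol, the computed barrier 73.5 kcal/mol: a gap of 0.5 kcal/mol, inside the margin.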